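How high is the barrier in `CC[C:7]([CH:3]=[CH2:9])=[CH2:8].CC/[CH:4]=[N:1]/C>>CC[C:7]1=[CH:3][CH2:9][C@@H:4](CC)[N:1](C)[CH2:8]1`, and what does its transition state look like?

Let us go slowly and begin where the forecaster began, with nothing but the two structures. The forecaster thought that the imine was neutral and unactivated. It reasoned that the diene carried only an alkyl group.

Now read the drawing with care. As drawn, from left to right, this step is a hetero-Diels-Alder reaction of a diene with a heterodienophile. In the labels, partner A is `[CH2:9]=[CH:3][C:7](=[CH2:8])CC`, which bears C3, C7, C8 and C9, and partner B is `CC/[CH:4]=[N:1]/C`, which bears N1 and C4. Two bonds form, C9-C4 and C8-N1, and a six-membered ring closes with one nitrogen in it. In the same step C3-C7 rises to a double bond, while C9-C3 and C7-C8 each drop to a single bond. C4-N1 drops to a single bond as well.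

Let us return to the forecaster with that drawing in hand. The forecaster judged the gap between the frontier orbitals to be moderate. It expected a barrier clearly above that of strongly polarized partners. It also expected a barrier close to that of a plain hydrocarbon reaction.

The lengths came next in its thinking. The forecaster pictured the imine as polarized, with the larger lobe of the empty orbital on C4. It argued that the nitrogen lone pair would raise the electron density at N1. It reasoned that the filled orbital of the diene had its larger end lobe on C8. The forecaster concluded that the pairing of C4 with C9 should be the bond driven most by orbital overlap. So C9-C4 was expected to be the shorter of the two at the transition state, and C8-N1 was expected to be the longer. The forecaster judged both lengths to lie roughly midway between van der Waals contact and the final single bonds. It concluded that the transition state would be central.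

Now we can open the calculation, beginning with the saddle point itself, which has a single imaginary frequency of 506i cm-1. Take the new carbon-carbon contact, where the optimised structure has C9-C4 at 2.32 Å at the transition state. The forecast of 2.15 Å for C9-C4 is 0.17 Å shorter than the calculated value. At the nitrogen end the same structure has C8-N1 at 1.99 Å. The forecast of 2.30 Å for C8-N1 is 0.31 Å longer than the calculated value. The path closes with C9-C4 at 1.56 Å at the product end of the path and C8-N1 at 1.46 Å.

Lengths need a companion measure, and for that we use two quantities: bond orders are Wiberg bond orders in the IAO basis and charges are IAO charges. The saddle point carries a bond order of 0.33 for C9-C4 at the transition state and a bond order of 0.46 for C8-N1. Inside partner A the computed structure has a bond order of 1.36 for C3-C7, a bond order of 1.53 for C9-C3 and a bond order of 1.39 for C7-C8. Partner B contributes a bond order of 1.53 for C4-N1. Turning to progress, C9-C4 stands at 33% of its change in bond order, and C8-N1 stands at 46% of its change in bond order. On average the two forming bonds stand at 39% of their change in bond order. The blind forecast that the transition state would be central does not hold: the saddle point is early. The motion across the saddle can be read as well: of the stretching of the two forming bonds in the imaginary mode, C9-C4 makes up 39%, and of the stretching of the two forming bonds in the imaginary mode, C8-N1 makes up 61%.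

That leaves the energies, so let us fix the convention. Here, unless something else is named, barriers are counted from the separated molecules and given in electronic energy, in the gas phase, at B3LYP-D3(BJ)/def2-SVP. What does it cost to bend the two molecules into their saddle-point shapes? The electronic distortion energy of partner A at B3LYP-D3(BJ)/def2-SVP in the gas phase, 23.1 kcal/mol, is larger than that of partner B, 10.1 kcal/mol. Once they are bent, the calculation has an electronic interaction energy of -13.5 kcal/mol between the two distorted partners at the transition state at B3LYP-D3(BJ)/def2-SVP in the gas phase. Over the whole step it reports a reaction energy of -32.8 kcal/mol in electronic energy between the separate, relaxed molecules of the two sides at B3LYP-D3(BJ)/def2-SVP in the gas phase.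

Now to your main question, the height of the barrier. Three other levels applied to the same structures come first. One gives a barrier that comes to 19.1 kcal/mol in electronic energy above the separated molecules at B3LYP-D3(BJ)/6-31G(d)//B3LYP-D3(BJ)/def2-SVP in the gas phase. Another gives a barrier that comes to 21.3 kcal/mol in electronic energy above the separated molecules at M06-2X/6-31G(d)//B3LYP-D3(BJ)/def2-SVP in the gas phase. A third gives a barrier that comes to 23.1 kcal/mol in electronic energy above the separated molecules at ωB97X-D/def2-SVP//B3LYP-D3(BJ)/def2-SVP in the gas phase. The reference value is a barrier that comes to 19.6 kcal/mol in electronic energy above the separated molecules at B3LYP-D3(BJ)/def2-SVP in the gas phase. The blind forecast of 25.0 kcal/mol for the barrier in electronic energy above the separated molecules at B3LYP-D3(BJ)/def2-SVP in the gas phase lies 5.4 kcal/mol over the calculated value.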